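Start with who sits where in `C/[CH:3]=[N+:6](/C)[O-:8].CCC(=O)/[CH:1]=[CH:5]/C>>CCC(=O)[C@H:1]1[C@@H:3](C)[N:6](C)[O:8][C@@H:5]1C`. On the left, C3 carries a methyl group and a hydrogen and is double-bonded to N6. N6 carries a methyl group and O8, with a formal plus on N6 and a formal minus on O8. In the other molecule the double bond C1-C5 has a propanoyl group on C1 and a methyl group on C5.

Reading across to the right side, two bonds form: C3-C1 and O8-C5. C3-N6 drops to a single bond, and C1-C5 drops to a single bond. The formal charges are gone in the drawn product, which holds a ring of five atoms, C1, C3, N6, O8 and C5. The propanoyl group stays on C1, and each methyl group stays on its own atom.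

The step drawn here, read from left to right, is a 1,3-dipolar cycloaddition of a nitrone to an alkene.

The transition state was located at B3LYP-D3(BJ)/def2-SVP in the gas phase, and it is exo, with the propanoyl carbonyl group s-trans to the C1-C5 double bond and the reacting atoms in a ring of five atoms. The minima on both sides were optimised at that level as well. Every other level here is a single point on those geometries.

How high is the barrier at the geometry's own level? How far from that number do the other five levels land, and in which direction? What becomes of the reaction energy across the same levels?

Convention for these notes: unless the sentence names something else, read every energy as electronic energy at B3LYP-D3(BJ)/def2-SVP in the gas phase and every barrier as measured from the separated molecules.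

Shifts go before barriers, one functional after another and one basis set after another. Keeping the functional of the geometry and swapping the basis set, with B3LYP-D3(BJ)/def2-SVP as the reference, B3LYP-D3(BJ)/6-31G(d)//B3LYP-D3(BJ)/def2-SVP moves the barrier, counted from the separated molecules, by no more than 0.7 kcal/mol, in electronic energy in the gas phase: the two values count as about the same. With a further basis set on that functional, with B3LYP-D3(BJ)/def2-SVP as the reference, B3LYP-D3(BJ)/def2-TZVP//B3LYP-D3(BJ)/def2-SVP gives a barrier, counted from the separated molecules, that is 4.6 kcal/mol higher, in electronic energy in the gas phase. Now a different functional: with B3LYP-D3(BJ)/def2-SVP as the reference, M06-2X/6-31G(d)//B3LYP-D3(BJ)/def2-SVP moves the barrier, counted from the separated molecules, by no more than 0.7 kcal/mol, in electronic energy in the gas phase: the two values count as about the same. For that functional with its second basis set, with B3LYP-D3(BJ)/def2-SVP as the reference, M06-2X/def2-TZVP//B3LYP-D3(BJ)/def2-SVP gives a barrier, counted from the separated molecules, that is 5.0 kcal/mol higher, in electronic energy in the gas phase. The remaining level brings in a third functional, and with B3LYP-D3(BJ)/def2-SVP as the reference, ωB97X-D/def2-TZVP//B3LYP-D3(BJ)/def2-SVP gives a barrier, counted from the separated molecules, that is 6.4 kcal/mol higher, in electronic energy in the gas phase.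

Now the barriers themselves, in the same order, opening with the geometry's own level. Keeping the structures of the saddle point and of the minima on both sides as B3LYP-D3(BJ)/def2-SVP gave them, the barrier in electronic energy above the separated molecules in the gas phase is 9.6 kcal/mol at B3LYP-D3(BJ)/def2-SVP, 8.9 kcal/mol at B3LYP-D3(BJ)/6-31G(d), 14.2 kcal/mol at B3LYP-D3(BJ)/def2-TZVP, 10.3 kcal/mol at M06-2X/6-31G(d), 14.6 kcal/mol at M06-2X/def2-TZVP and 16.0 kcal/mol at ωB97X-D/def2-TZVP.

The reaction energies get their own paragraph, in the same order of levels. The step carries a -25.7 kcal/mol reaction energy between the separate, relaxed molecules of the two sides, in electronic energy at B3LYP-D3(BJ)/def2-SVP in the gas phase. Next comes a -27.1 kcal/mol reaction energy between the separate, relaxed molecules of the two sides, in electronic energy at B3LYP-D3(BJ)/6-31G(d)//B3LYP-D3(BJ)/def2-SVP in the gas phase. Then comes a -18.0 kcal/mol reaction energy between the separate, relaxed molecules of the two sides, in electronic energy at B3LYP-D3(BJ)/def2-TZVP//B3LYP-D3(BJ)/def2-SVP in the gas phase. The second functional brings a -35.9 kcal/mol reaction energy between the separate, relaxed molecules of the two sides, in electronic energy at M06-2X/6-31G(d)//B3LYP-D3(BJ)/def2-SVP in the gas phase. Its other basis set brings a -28.0 kcal/mol reaction energy between the separate, relaxed molecules of the two sides, in electronic energy at M06-2X/def2-TZVP//B3LYP-D3(BJ)/def2-SVP in the gas phase. The closing entry is a -26.1 kcal/mol reaction energy between the separate, relaxed molecules of the two sides, in electronic energy at ωB97X-D/def2-TZVP//B3LYP-D3(BJ)/def2-SVP in the gas phase.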